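`C[C:1]1=[CH:10][CH2:12][CH2:7][CH:5]=[C:8]1C=O.[CH:13]#[CH:9]`

The bonds to be made are H12-C13 and H7-C9, and the bonds to be broken are H12-C12 and C7-H7, in this reaction: `C[C:1]1=[CH:10][CH2:12][CH2:7][CH:5]=[C:8]1C=O.[CH:13]#[CH:9]>>C[c:1]1[cH:10][cH:12][cH:7][cH:5][c:8]1C=O.[CH2:13]=[CH2:9]`.

The step drawn here, read from left to right, is a transfer of two hydrogens from a cyclohexadiene to an alkyne, drawn as one step.

What gives up the hydrogens? The cyclohexadiene `C[C:1]1=[CH:10][CH2:12][CH2:7][CH:5]=[C:8]1C=O` is a six-membered carbon ring, read round as C1, C10, C12, C7, C5 and C8. Its two drawn double bonds are C1-C10 and C5-C8.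

Where do the departing hydrogens sit? C12 and C7 are the two neighbouring methylene carbons of the ring. C12 carries H12 and one further hydrogen, and C7 carries H7 and one further hydrogen.

What stands on the other ring atoms? C1 bears a methyl group and C8 bears a formyl group, and these two carbons are neighbours. C10 and C5 bear one hydrogen each.

What takes up the hydrogens? The alkyne `[CH:13]#[CH:9]` is acetylene, with C13 and C9 joined by a triple bond and one hydrogen on each carbon.

What is new in the products? The ring of `C[c:1]1[cH:10][cH:12][cH:7][cH:5][c:8]1C=O` is a benzene ring, in which C12 and C7 bear one hydrogen each. In this ring C12-C7, C12-C10, C7-C5 and C1-C8 gain double-bond character, and C1-C10 and C5-C8 lose part of theirs. The other product, `[CH2:13]=[CH2:9]`, is ethene: C13-C9 drops to a double bond, and C13 and C9 bear two hydrogens each.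

Both barriers start from the separated molecules; B3LYP-D3(BJ)/def2-SVP is the level of geometries, harmonic frequencies and energies alike; the gases are ideal, 1 atm each, 298.15 K; in this class two molecules meet at the saddle point.

To the electronic barrier are added the changes in zero-point energy and thermal enthalpy and the entropy term, which is minus the temperature times the change in entropy.

This step's barrier goes from 24.3 kcal/mol in electronic energy to 31.4 kcal/mol in free energy: by +7.1 kcal/mol.

Taken alone the entropy term amounts to +10.7 kcal/mol; joining two freely moving molecules into one unit at the saddle point trades translation and rotation for vibration.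

Over 46 counted steps of the class: a median correction of +7.6 kcal/mol, +7.1 kcal/mol to +9.1 kcal/mol for four in five; this step's correction lies at the lower end of that range.

To estimate a further step of this class, add 7.6 kcal/mol to its electronic barrier and expect to be within 1.5 kcal/mol, as for at least four in five counted steps.

For this step the sum is 31.9 kcal/mol, the computed barrier 31.4 kcal/mol: a gap of 0.5 kcal/mol, inside the margin. On the same geometries the more reliable ωB97M-V/def2-TZVP gives this step an electronic barrier of 35.1 kcal/mol.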